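A chlorine atom and a carbamoyl group stand on reacting carbons in the step `Cl[C:7]1=[CH:6][CH:5]=[CH:2]CC1.NC(=O)[CH:9]=[CH2:3]>>NC(=O)[C@@H:9]1[C@@H:2]2CC[C@@:7](Cl)([CH:6]=[CH:5]2)[CH2:3]1`. As drawn, from left to right, this step is a Diels-Alder reaction. The molecule `Cl[C:7]1=[CH:6][CH:5]=[CH:2]CC1` is a six-membered carbon ring. Its two double bonds, C7-C6 and C5-C2, are joined by the single bond C6-C5, and two methylene groups complete the ring between C2 and C7. Chlorine sits on C7, one end of this four-carbon unit, and C2, the other end, carries one hydrogen. The partner `[CH2:3]=[CH:9]C(N)=O` is acrylamide: C3 is a terminal methylene carbon, and C9 bears one hydrogen and the carbamoyl group. On the product side stands `NC(=O)[C@H:9]1[CH2:3][C@:7]2(Cl)[CH:6]=[CH:5][C@H:2]1CC2`, a bicyclic amide in which three two-carbon bridges link C7 and C2: C6-C5, C3-C9 and the two methylene groups. The new bonds are C7-C3, which joins the chlorine-bearing carbon to the methylene carbon, and C2-C9, which joins the carbon with one hydrogen to the carbamoyl-bearing carbon. The three carbon-carbon double bonds of the left side are gone: C7-C6 drops to a single bond, C5-C2 drops to a single bond and C3-C9 drops to a single bond. C6-C5 rises to a double bond, the one carbon-carbon double bond of the product. In the product, C7 is bonded to chlorine and three carbons. The geometries come from B3LYP-D3(BJ)/def2-SVP and stay the same at both levels; by reaction energy is meant the difference between the separate, relaxed molecules of the two sides; the comparison is of electronic energies in the gas phase. At M06-2X/def2-TZVP this step's reaction energy is -36.6 kcal/mol; at ωB97M-V/def2-TZVP it is -39.9 kcal/mol, a shift of -3.3 kcal/mol. Within the class, over 4,069 counted steps, the same change of level shifts the reaction energy by -2.7 kcal/mol in the median, by -4.1 kcal/mol to -1.8 kcal/mol in eight of ten; this step, one of those counted, lies inside that span. For a further step of this class, the estimate of the reaction energy at ωB97M-V/def2-TZVP is the value at M06-2X/def2-TZVP less 2.7 kcal/mol, usually to within 1.4 kcal/mol, that span's farthest reach from its median; the margin is on the shift between the two levels alone, not on how accurate either level is. Applied to this step, the rule turns -36.6 kcal/mol into -39.3 kcal/mol (less 2.7 kcal/mol); the value computed at ωB97M-V/def2-TZVP is -39.9 kcal/mol; the two values lie 0.6 kcal/mol apart, inside the margin.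

How often such an estimate holds was counted on some computed cases of the class; for further cases it may hold less often.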